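The reactant `Fc1cc(F)cc([S@:9](=[O:4])[S:5][CH2:3]c2ccccc2)c1` has two sulfur atoms joined to each other, and each carries a different set of groups. S9 bears O4 through a drawn double bond, S5, and an aromatic ring with fluorine atoms at both positions meta to S9; it is drawn as a stereocentre. S5 is bonded to S9 and to C3 and to nothing else. C3 is a methylene carbon that carries a phenyl ring, H3 and a second hydrogen. The reaction as drawn is `Fc1cc(F)cc([S@:9](=[O:4])[S:5][CH2:3]c2ccccc2)c1>>Fc1cc(F)cc([S:9][OH:4])c1.c1ccc([CH:3]=[S:5])cc1`. The step drawn here, read from left to right, is a syn elimination of a thiosulfinate over five centres, giving a thiocarbonyl compound and a sulfenic acid.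

Read along the connectivity of the reactant, O4, S9, S5, C3 and H3 make an unbranched chain of five atoms, with O4 at one end and H3 at the other. One bond forms and two break: H3-O4 forms, while H3-C3 and S5-S9 break. C3-S5 rises to a double bond. The two sulfur atoms now stand in separate molecules. In the sulfenic acid `Fc1cc(F)cc([S:9][OH:4])c1`, S9 bears the fluorinated ring and a singly bonded O4, and O4 bears the former H3. In the thiocarbonyl compound `c1ccc([CH:3]=[S:5])cc1`, C3 bears the phenyl ring, one hydrogen and S5, which is a terminal sulfur atom.

On geometries from B3LYP-D3(BJ)/def2-SVP throughout: electronic energies in the gas phase, with barriers from the reactant at its lowest located minimum. The barrier of this step: 13.1 kcal/mol at B3LYP/def2-SVP; 14.3 kcal/mol at B3LYP-D3(BJ)/def2-SVP; the move, +1.2 kcal/mol. In its class 96 steps are computed alike, median move +0.7 kcal/mol; between +0.1 kcal/mol and +1.9 kcal/mol fall eight of ten moves: this step lies inside that span. A median move of +0.7 kcal/mol is less than the scatter around it: the allowance counts for more than the median; for a next step computed alike, put the B3LYP-D3(BJ)/def2-SVP barrier at the B3LYP/def2-SVP barrier plus the class's median, allowance 1.2 kcal/mol: for eight of ten or more of the counted steps the allowance was enough. With no median added, this step's two barriers, 13.1 kcal/mol and 14.3 kcal/mol, are 1.2 kcal/mol apart; adding the median gives 13.8 kcal/mol and leaves 0.5 kcal/mol: within the allowance. None of the 96 steps counted is this step. Oxidised sulfur needs a larger basis than def2-SVP. With the geometries unchanged, a better level, ωB97M-V/def2-TZVP, gives this step a barrier of 26.3 kcal/mol.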